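In `C/[N:8]=[N+:4](\C)[N-:3]C1CC1.C1C[CH:6]=[CH:5]O1>>C[N:8]1[N:4](C)[N:3](C2CC2)[C@@H:6]2CCO[C@H:5]12` the bonds to be made are N8-C5 and N3-C6. As drawn, from left to right, this step is a 1,3-dipolar cycloaddition of an azimine to an alkene. The azimine is an open chain of three nitrogen atoms, N8, N4 and N3, drawn with a positive formal charge on N4 and a negative one on N3. Its double bond is N8-N4, which drops to a single bond in the product. Methyl groups stand on N8 and on N4, and a cyclopropyl group stands on N3. The partner is dihydrofuran, a five-membered ring containing one oxygen atom, with its double bond between C5 and C6. C5-C6 drops to a single bond. C5 is the ring carbon that bears the oxygen, and C6 is the one that bears a ring methylene. The drawing has no bond that breaks outright, and the product carries no formal charge. The product is one bicyclic molecule: a new five-membered ring of N8, N4, N3, C6 and C5 shares the C5-C6 edge with the oxygen ring. C5 and C6 are drawn as stereocentres in the product. Throughout this class two molecules become one; everything here is at B3LYP-D3(BJ)/def2-SVP in the gas phase, the geometries and harmonic frequencies too; the two reaction energies told here are taken between the separate, relaxed molecules of the two sides, as the product side's energy less the reactant side's; free energies are for ideal gases at 298.15 K, each species at 1 atm. For this step the calculation gives a reaction energy of -37.8 kcal/mol in electronic energy and of -19.4 kcal/mol in free energy: its correction is +18.4 kcal/mol. Two molecules end as one, so free motion has turned into vibration: the entropy term alone comes to +15.3 kcal/mol; the remaining +3.1 kcal/mol of the correction comes from zero-point energy and thermal enthalpy. Over all 22,021 computed steps in which two molecules become one, whatever their class, none larger than 28 non-hydrogen atoms, the correction has a median of +18.1 kcal/mol, and four in five lie between +16.1 kcal/mol and +19.7 kcal/mol; without a class to go by, the estimate is the electronic reaction energy plus 18.1 kcal/mol, give or take 2.0 kcal/mol. That count is mostly of cycloadditions, though, and a whole class of any kind can lie outside its margin, often at about 15 kcal/mol. The 232 steps counted for this class have their median correction at +19.0 kcal/mol, and four in five of the corrections lie between +17.4 kcal/mol and +19.8 kcal/mol; this step lies inside that range. The finer rule puts the reaction energy in free energy of a further step of the class at its electronic reaction energy plus 19.0 kcal/mol, margin 1.6 kcal/mol, as far as that range reaches from the median; both margins are on the correction between the two kinds of energy, neither on the level's own error. For this step the count of molecules alone leads to -19.7 kcal/mol, the calculation to -19.4 kcal/mol: a gap of 0.3 kcal/mol, inside the count's margin of 2.0 kcal/mol. Worked with the class's median, -37.8 kcal/mol plus 19.0 kcal/mol comes to -18.8 kcal/mol, 0.6 kcal/mol from the computed -19.4 kcal/mol, inside the class's margin of 1.6 kcal/mol; on this step the rule by the count of molecules is the closer of the two.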